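Which bonds have to be made and broken to get from the left side to the right side of this step: `CC(C)(C)/[CH:1]=[CH:4]/[CH:2]=[CH:9]\[CH:5]=[C:6]=O>>CC(C)(C)[C@@H:1]1[CH:4]=[CH:2][CH:9]=[CH:5][C:6]1=O`?

The step drawn here, read from left to right, is a six-electron ring closure of a dienylketene to a cyclohexa-2,4-dienone.

One bond has to be made: C6-C1, the new carbon-carbon bond that closes the ring. As drawn, no bond between two atoms breaks outright; the rest of the change lies in bond orders along the chain. On the left stands an open chain of carbons with a ketene at one end: C6 carries the oxygen through a double bond and is joined to C5 through a double bond as well. At the other end, C1 carries a tert-butyl group and one hydrogen and is doubly bonded to C4. Between these ends, C4 is singly bonded to C2, C2 is doubly bonded to C9, and C9 is singly bonded to C5. That middle double bond is drawn cis, with C4 and C5 on the same side. On the right stands a cyclic ketone with a six-membered ring of carbons. C4-C1 drops to a single bond, as do C9-C2 and C6-C5. C2-C4 rises to a double bond, and C5-C9 rises to a double bond. C1 keeps its tert-butyl group and its hydrogen and is drawn as a stereocentre. C6 is the ring's carbonyl carbon, bonded to C1 and C5.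

A reaction energy is the difference between the reactant and the product, each at its lowest located minimum; only the level of the energy changes: the geometries are those of B3LYP-D3(BJ)/def2-SVP; electronic energies in the gas phase are used throughout.

This step's reaction energy is -23.2 kcal/mol at B3LYP-D3(BJ)/def2-SVP and -19.8 kcal/mol at B3LYP-D3(BJ)/def2-TZVP; that is a shift of +3.4 kcal/mol.

Over 127 counted steps of this class, the median shift is +3.3 kcal/mol and eight of ten fall between +2.5 kcal/mol and +4.2 kcal/mol; among those counted, this step lies inside that span.

For a further step of this class, the class's rule gives its reaction energy at B3LYP-D3(BJ)/def2-TZVP as the one at B3LYP-D3(BJ)/def2-SVP plus 3.3 kcal/mol, allowing 0.9 kcal/mol, that span's farthest reach from its median; the margin is on the shift between the two levels alone, not on how accurate either level is.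

For this step the rule yields -23.2 kcal/mol plus 3.3 kcal/mol, that is -19.9 kcal/mol; the calculation at B3LYP-D3(BJ)/def2-TZVP has -19.8 kcal/mol, 0.1 kcal/mol away, inside the margin.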